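Which bonds have to be made and broken in this step: `N#Cc1ccc(-c2ccc[c:1]([N:3]=[N+:2]=[N-:6])[n:8]2)cc1>>N#Cc1ccc(-c2ccc[c:1]3[n:3][n:2][n:6][n:8]23)cc1`?

The step drawn here, read from left to right, is an azide-tetrazole ring closure.

Start with the bond that has to be made: N8-N6 forms, joining the pyridine nitrogen N8 to N6, the terminal nitrogen of the azide group. No bond has to be broken as drawn: the new bond closes a ring, and no atom leaves the molecule. The two sides are isomers. C1-N3 is drawn as a single bond on the left, and on the right it gains double-bond character as a bond of the new ring.

Now for the molecules themselves. The reactant is a pyridine ring with a substituent on each of the two carbons next to N8. On C1 stands the azide group, a chain of three nitrogens that runs N3, N2, N6 and is attached through N3. N2 carries a formal positive charge and N6 a formal negative one. On the other carbon next to N8 stands a phenyl ring with a cyano group para to the link between the rings. N8 has two partners on the left, both of them ring carbons, and N6 is its third partner on the right.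

The product has a five-membered ring of one carbon and four nitrogens, C1, N3, N2, N6 and N8, fused to the six-membered ring through the shared atoms C1 and N8. Both rings are drawn aromatic, and the product carries no formal charges.

Both levels are run on one set of geometries, from B3LYP-D3(BJ)/def2-SVP; a reaction energy is the difference between the reactant and the product, each at its lowest located minimum; the comparison is of electronic energies in the gas phase.

This step's reaction energy reads 5.4 kcal/mol at B3LYP/def2-SVP and 4.1 kcal/mol at B3LYP-D3(BJ)/def2-SVP: the reaction energy shifts by -1.3 kcal/mol.

Among the 401 steps counted for this class, shifts run from -1.2 kcal/mol to -0.3 kcal/mol in eight cases of ten, with a median of -0.8 kcal/mol; among those counted, this step lies under that span.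

For a further step in this class, the reaction energy at B3LYP-D3(BJ)/def2-SVP is estimated as the one at B3LYP/def2-SVP less 0.8 kcal/mol, with a margin of 0.5 kcal/mol, that span's farthest reach from its median; such a margin covers the move from one level to the other and says nothing of the error left at the second.

On this step: 5.4 kcal/mol less 0.8 kcal/mol gives 4.6 kcal/mol; at B3LYP-D3(BJ)/def2-SVP the calculation gives 4.1 kcal/mol, a gap of 0.5 kcal/mol, inside the margin; a step beyond the span's end nearer the median can still lie inside the margin, which is the span's longer side.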